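`CO[c:9]1[cH:6][cH:1]o[cH:2]1.C[CH:5]=[O:7]>>CO[C:9]1=[CH:6][C@H:1]2O[C@@H:2]1[O:7][C@H:5]2C`

`CO[c:9]1[cH:6][cH:1]o[cH:2]1.COC(=O)[CH:5]=[O:7]>>COC(=O)[C@@H:5]1[C@H:1]2O[C@H:2]([C:9](OC)=[CH:6]2)[O:7]1`

The two reactions shown share their class: either one, taken from left to right as drawn, is a hetero-Diels-Alder reaction of a diene with a heterodienophile.

The single change between the two reactions is the group on C5: a methyl group in the methyl member, a methoxycarbonyl group in the methoxycarbonyl member. On the left-hand side of either member stand two separate molecules. One is the same methoxyfuran in both, with ring carbons C1, C6, C9 and C2 and its methoxy group on C9. The other is a carbonyl compound whose C5-O7 double bond has a hydrogen and the varied group on C5. On the right-hand side stands one bridged bicyclic molecule. C1 and C2 are its bridgeheads, linked by the ring oxygen, by C6 and C9, and by C5 and O7. The right-hand side has two bonds that the left-hand side has not: C1-C5 and C2-O7. No link between two atoms is gone. C5-O7, C1-C6 and C9-C2 each drop to a single bond, and C6-C9 rises to a double bond. The varied group sits directly on C5 on both sides, and C5 is an atom whose bonds change: it carries the new bond C1-C5. In the methoxycarbonyl member the carbonyl carbon of the group is bonded to C5, and the two oxygens of the group stand further off.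

At neither level is a structure relaxed again: reactants and products stand as optimised at B3LYP-D3(BJ)/def2-SVP; which member has the lower, that is the more negative, reaction energy is said only for differences above 1.0 kcal/mol; the reaction energies compared are electronic ones, for the gas phase; right-hand side less left-hand side, taken between the separate, relaxed molecules of the two sides: that is either member's reaction energy.

The methyl member has a reaction energy of 1.3 kcal/mol at B3LYP-D3(BJ)/def2-SVP, the methoxycarbonyl member one of -5.1 kcal/mol; the two differ by 6.4 kcal/mol, with the methoxycarbonyl member the lower.

Taken at B3LYP-D3(BJ)/def2-TZVP, the reaction energy is 5.2 kcal/mol in the methyl member's case and -0.8 kcal/mol in the methoxycarbonyl member's; the difference comes to 6.0 kcal/mol, and the lower value belongs to the methoxycarbonyl member.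

The difference, the methoxycarbonyl member's reaction energy less the methyl member's, is itself a reaction energy: that of a formal exchange, the methoxycarbonyl member's reaction run forwards and the methyl member's run backwards.

On going from B3LYP-D3(BJ)/def2-SVP to B3LYP-D3(BJ)/def2-TZVP the reaction energy of the methyl member shifts by +3.9 kcal/mol, the one of the methoxycarbonyl member by +4.3 kcal/mol; the difference was -6.4 kcal/mol and becomes -6.0 kcal/mol: a change of 0.4 kcal/mol.

From 530 reactions of this class 527 pairs were formed and counted: a pair's difference changes by a median of 0.4 kcal/mol, against 6.7 kcal/mol for a reaction energy alone, both as sizes; in eight pairs out of ten the change is 1.0 kcal/mol or less; a lower member can be named at B3LYP-D3(BJ)/def2-SVP in 381 pairs: at B3LYP-D3(BJ)/def2-TZVP the same member is lower in 360, the other in 2, and the call is too close in 19; this pair is part of that count.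

If a further pair from the class is to be judged, the difference at B3LYP-D3(BJ)/def2-SVP serves as the estimate at B3LYP-D3(BJ)/def2-TZVP, to within 1.0 kcal/mol eight times out of ten; in 360 of the 381 ranked pairs the lower member stays the same; single reaction energies are shifted at least twice as much, 6.7 kcal/mol against 0.4 kcal/mol in the median; agreement between the two settings is counted; the accuracy of either level is a separate matter.

This pair: a change of 0.4 kcal/mol in the difference, within the 1.0 kcal/mol that covers eight pairs in ten; and the methoxycarbonyl member keeps the lower reaction energy from B3LYP-D3(BJ)/def2-SVP to B3LYP-D3(BJ)/def2-TZVP.

How often such an estimate holds was counted on some computed cases of the class; for further cases it may hold less often.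

On the same geometries the more reliable ωB97M-V/def2-TZVP gives reaction energies of -3.2 kcal/mol for the methyl member and -9.4 kcal/mol for the methoxycarbonyl member. In electronic energy the step for the methyl member is therefore downhill, not uphill.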